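Bonds to make and break in `C[NH:8][C:9](C)(C)[C:3](N)=[O:1]>>C[NH:8][C:3]1(N)[O:1][C:9]1(C)C`: N8-C3, C9-O1 and C9-N8. The steps classed with this one are steps that start from one molecule, taken from two public data sets and computed anew; they share one pattern of bonds with it: a carbon-nitrogen bond forms, a carbon-oxygen bond forms, a carbon-nitrogen bond breaks and a carbon-oxygen double bond becomes a single bond. The sorting looks at the changing bonds and at which of them share an atom, at nothing beyond in the molecule; the members hold up to 9 non-hydrogen atoms.

The reactant is one neutral amide molecule. C3 is its carbonyl carbon: it holds O1 by a double bond, carries an unsubstituted amino group and is joined to C9. C9 has no hydrogen; it bears two methyl groups, C3 and N8. N8 is a secondary amine nitrogen with one methyl group and one hydrogen. The methylamino group changes carbons in this step: C9-N8 breaks and N8-C3 forms. O1 gets a second partner: C9-O1 forms, and C3-O1 drops to a single bond. At the saddle point the reacting atoms form a ring of four atoms. New in the product `C[NH:8][C:3]1(N)[O:1][C:9]1(C)C` is a three-membered ring of C3, O1 and C9, an epoxide. C3 now bears O1, C9 and two nitrogens, N8 and the amino nitrogen; C9 bears O1, C3 and its two methyl groups. Reactant and product are isomers, both neutral.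

Measured from the minimum at the reactant end of the path, the two barriers share one level, B3LYP-D3(BJ)/def2-SVP in the gas phase, which also gave geometries and harmonic frequencies; in this class one molecule passes through the saddle point. Vibrations keep half a quantum each even at absolute zero: the zero-point energy; its change on the way to the saddle point goes into the barrier. This step's barrier goes from 76.3 kcal/mol in electronic energy to 73.4 kcal/mol with zero-point energy: by -2.9 kcal/mol. Counted over 104 of the class's steps, the correction has a median of -1.8 kcal/mol; the middle four fifths reach from -3.2 kcal/mol to -0.8 kcal/mol; the step told here lies inside that range. On a further step of the class take 1.8 kcal/mol off the electronic barrier and keep a margin of 1.4 kcal/mol: that held in at least four of five counted steps. Checked on this step itself: 74.5 kcal/mol from the rule, 73.4 kcal/mol from the calculation, a distance of 1.1 kcal/mol, inside the margin.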